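Question: which bonds must be made and broken, and between which labelled atoms, in `COC[C:7]1=[CH:9][C:2](=O)[C@@H:5]1C#N>>COC/[C:7]([CH:9]=[C:2]=O)=[CH:5]\C#N`?

As drawn, from left to right, this step is an electrocyclic ring opening of a cyclobutenone to a vinylketene.

The one bond that has to break is C2-C5, and no bond forms between atoms that were apart; the other three changes lie between atoms already joined. C2-C9 rises to a double bond, C7-C5 rises to a double bond, and C9-C7 drops to a single bond.

The reactant is a cyclobutenone whose four ring atoms run C2, C9, C7, C5 and back to C2. C7 and C9 share the ring double bond. C2 is the carbonyl carbon: it bears the oxygen by a double bond and is joined to C9 and to C5 by single bonds. C5 is the saturated ring carbon and the one stereocentre of the molecule; it bears one hydrogen and the cyano group. C7 bears the methoxymethyl group, attached through its methylene carbon. C9 bears one hydrogen. The methoxymethyl group and the cyano group stand on neighbouring ring atoms, C7 and C5. The carbonyl oxygen, the cyano group and the ether oxygen of the side chain keep the bonds they have as drawn.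

The product is an open chain, a vinylketene with no ring left. C2 now bears two double bonds, one to the oxygen and one to C9. C5 is now an alkene carbon with its hydrogen and cyano group, and the stereocentre is gone. The new C7-C5 double bond is drawn with the cyano group cis to the methoxymethyl group.

Counted from the minimum at the reactant end of the path; in this class one molecule passes through the saddle point; all at B3LYP-D3(BJ)/def2-SVP in the gas phase, the geometries and harmonic frequencies too.

The energy that vibrations keep at absolute zero, the zero-point energy, differs between starting point and saddle point: that difference is added.

The barrier goes from 16.7 kcal/mol in electronic energy to 15.2 kcal/mol with zero-point energy: by -1.5 kcal/mol.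

In the 96 reactions counted for this class the median correction is -1.6 kcal/mol, four in five from -1.8 kcal/mol to -1.4 kcal/mol.

For a further reaction of the class: its electronic barrier less 1.6 kcal/mol, margin 0.2 kcal/mol: enough in at least four of five counted reactions.

Here: 15.1 kcal/mol with the median correction, 15.2 kcal/mol by the calculation: 0.1 kcal/mol apart, inside the margin.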